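`CC(=O)O/[CH:4]=[CH:2]/[CH:7]=[CH2:1].COC(=O)[CH:9]=[CH2:8]`

The ring of atoms in which the bonds change has six members at the saddle point, and those atoms are C1, C7, C2, C4, C9 and C8 in the reaction `CC(=O)O/[CH:4]=[CH:2]/[CH:7]=[CH2:1].COC(=O)[CH:9]=[CH2:8]>>COC(=O)[C@H:9]1[C@@H:4](OC(C)=O)[CH:2]=[CH:7][CH2:1][CH2:8]1`.

The step drawn here, read from left to right, is a Diels-Alder reaction.

The diene `[CH2:1]=[CH:7]/[CH:2]=[CH:4]/OC(C)=O` is a chain of four carbons, C1, C7, C2 and C4, with the double bonds C1-C7 and C2-C4 joined by the single bond C7-C2. C1 is a methylene end. C4 carries one hydrogen and an acetoxy group, bound through its oxygen. The dienophile `[CH2:8]=[CH:9]C(=O)OC` is methyl acrylate, with the double bond C8-C9. C8 is its methylene end, and C9 carries one hydrogen and the methoxycarbonyl group. Two bonds form: C1-C8 and C4-C9. C1-C7, C2-C4 and C8-C9 each drop to a single bond, and C7-C2 rises to a double bond. The product `COC(=O)[C@@H:9]1[CH2:8][CH2:1][CH:7]=[CH:2][C@@H:4]1OC(C)=O` has a new six-membered carbon ring, in which C1 and C8 are methylene groups and C4 and C9 are neighbours bearing the acetoxy and methoxycarbonyl groups. The transition state is endo, with methoxycarbonyl as the reference group, and s-cis: the oxygen of the carbonyl group on C9 stands on the same side of its bond to C9 as the double bond C8-C9.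

Measured from the separated molecules, the two barriers share one level, B3LYP-D3(BJ)/def2-SVP, which also gave geometries and harmonic frequencies; each gas counts as ideal, 1 atm, 298.15 K; in this class two molecules meet at the saddle point. A Gibbs free energy of activation adds to the electronic barrier the changes in zero-point energy, thermal enthalpy and, times minus the temperature, entropy. A correction of +16.1 kcal/mol leads from this step's barrier of 5.5 kcal/mol in electronic energy to 21.6 kcal/mol in free energy. +15.0 kcal/mol is the entropy term by itself: where two molecules moved and turned freely, one unit does so at the saddle point, and the rest has become vibration. The class is counted over 3,917 steps: their median correction is +15.0 kcal/mol, and four in five of them fall between +14.2 kcal/mol and +15.8 kcal/mol; the step told here lies over that range. A margin of 0.8 kcal/mol around the electronic barrier plus 15.0 kcal/mol took in at least four in five of these steps: keep it for a further step. Checked on this step itself: 20.5 kcal/mol from the rule, 21.6 kcal/mol from the calculation, a distance of 1.1 kcal/mol, outside the margin. With the geometries unchanged, a better level, ωB97M-V/def2-TZVP, gives this step an electronic barrier of 13.4 kcal/mol.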